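`COC(=O)C[S@@:1]([CH2:9][C:3](C)=[CH2:4])=[N:7]C(C)=O`

Bonds to track in this step, C4-N7 and C9-S1: `COC(=O)C[S@@:1]([CH2:9][C:3](C)=[CH2:4])=[N:7]C(C)=O>>COC(=O)C[S:1][N:7](C(C)=O)[CH2:4][C:3](C)=[CH2:9]`.

As drawn, from left to right, this step is a [2,3] rearrangement of an allyl sulfilimine to an N-allyl sulfenamide.

Start with the left side. The reactant is a sulfilimine, and S1 has three neighbours: a methylene carrying the methyl ester group, the allyl methylene C9, and N7, drawn with a double bond to sulfur. The drawing also gives S1 a defined configuration. N7 carries an acetyl group. Along the allyl chain, C9 is bonded to C3, and C3 bears a methyl group and a double bond to the terminal methylene C4.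

Now the right side. The product is a sulfenamide, in which S1 has two neighbours, the ester-bearing methylene and N7, and the sulfur-nitrogen bond is drawn single. S1 has no stereo mark in this drawing. N7 has three neighbours here: S1, the acetyl carbon and C4, which makes it the nitrogen of an amide. C4-N7 is the new bond, and C9-S1 is lost. C3-C9 rises to a double bond, and C4-C3 drops to a single bond. The terminal methylene of the product is C9, and the methylene on nitrogen is C4.

One set of geometries, optimised at B3LYP-D3(BJ)/def2-SVP, serves both levels; electronic energies in the gas phase are used throughout; each reaction energy is taken between the reactant and the product, each at its lowest located minimum.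

This step's reaction energy is -22.4 kcal/mol at M06-2X/def2-TZVP and -20.7 kcal/mol at ωB97M-V/def2-TZVP; the shift is +1.7 kcal/mol.

Over 70 counted steps of this class, shifts run from +0.4 kcal/mol to +1.8 kcal/mol in eight cases of ten, with a median of +1.2 kcal/mol; this step, one of those counted, lies inside that span.

Given a further step of the class, add 1.2 kcal/mol to the value at M06-2X/def2-TZVP, and the result estimates that step's reaction energy at ωB97M-V/def2-TZVP, give or take 0.8 kcal/mol, as far as that span reaches from the median; what the margin covers is the shift's spread among the counted steps, not the error of either level; in this class the margin exceeds half of the median shift (0.8 kcal/mol against 1.2 kcal/mol): eight of ten counted steps shift the same way, by anything from +0.4 kcal/mol to +1.8 kcal/mol, so the rule gives the direction rather than the size.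

On this step: -22.4 kcal/mol plus 1.2 kcal/mol gives -21.2 kcal/mol, against -20.7 kcal/mol at ωB97M-V/def2-TZVP, 0.5 kcal/mol away, inside the margin; the rule aside, 1.7 kcal/mol separates the value at M06-2X/def2-TZVP from the value at ωB97M-V/def2-TZVP.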